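Two bonds must form and two must break in `[CH3:1][OH:6].COC[C:9](c1cccc(C(F)(F)F)c1)=[O:3]>>[CH2:1]=[O:6].COC[C@@H:9](c1cccc(C(F)(F)F)c1)[OH:3]`: H1-C9 and H6-O3 form, while H1-C1 and O6-H6 break. On the left stand the one-carbon alcohol `[CH3:1][OH:6]` and the ketone `COC[C:9](=[O:3])c1cccc(C(F)(F)F)c1`; on the right stand formaldehyde, `[CH2:1]=[O:6]`, and the secondary alcohol `COC[C@H:9]([OH:3])c1cccc(C(F)(F)F)c1`. In the one-carbon alcohol, C1 carries three hydrogens, H1 among them, and is bonded to O6, which carries H6. In the ketone, C9 is the carbonyl carbon, doubly bonded to O3 and joined to a methoxymethyl group and to a benzene ring. That ring bears a trifluoromethyl group meta to C9. Neither of these two groups holds a labelled atom, and neither has a bond that changes in this step.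

Both named hydrogens leave the one-carbon alcohol: H1 goes from carbon to carbon, from C1 to C9, and H6 goes from oxygen to oxygen, from O6 to O3. The one-carbon alcohol thus becomes formaldehyde, and C1-O6 rises to a double bond. On the other side, C9-O3 drops to a single bond, and the carbonyl group of the ketone becomes the carbinol unit of a secondary alcohol. C9 now carries four different substituents, the former H1, O3, the methoxymethyl group and the substituted ring, and the product is drawn as a single enantiomer. Every atom of the two reactants reappears in the two products. All of this belongs to the same step, and the drawn structures alone leave open how far each bond has changed at the saddle point. How high is the barrier to this exchange?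

Energies are electronic, at B3LYP-D3(BJ)/def2-SVP; the barrier is counted from the complex of the two partners; each number in a solvent rests on single points at the gas-phase geometries and is set against the gas phase; 0.5 kcal/mol or less counts as about the same. For this exchange of two hydrogens, the calculation finds a barrier of 32.5 kcal/mol in the gas phase. For acetonitrile, the conductor-like model leaves the barrier unchanged to the tenth of a kcal/mol; SMD lowers it by 0.4 kcal/mol: both count as about the same as in the gas phase. For toluene, the conductor-like model leaves the barrier unchanged to the tenth of a kcal/mol; SMD lowers it by 0.2 kcal/mol: both count as about the same as in the gas phase. In the conductor-like model the barrier comes out about the same in acetonitrile and in toluene: 0.0 kcal/mol apart. By charge is meant the IAO charge. The named atoms are C1, O6, H6 and H1 of the one-carbon alcohol and C9 and O3 of the ketone; at them H1-C1 and O6-H6 break, H1-C9 and H6-O3 form, C1-O6 rises to a double bond and C9-O3 drops to a single bond. Signs aside, the named atoms bear 0.29 e less charge at the transition state than at the reactant end of the path. Of every 100 steps computed alike whose named atoms bear over 0.10 e less charge, signs aside, at the transition state, acetonitrile in the conductor-like model lowers the barrier in 31, leaves it about the same in 35 and raises it in 34: this step is one of the 35 with about the same barrier; in SMD acetonitrile leaves this step's barrier about the same.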